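`[H]/N=C(/N)[C:1](=O)[CH2:5][CH3:9]`

I start with the ring of four reacting atoms at the saddle point, C1, C5, C9 and H9, in the step `[H]/N=C(/N)[C:1](=O)[CH2:5][CH3:9]>>[CH2:9]=[CH2:5].[H]/N=C(/N)[CH:1]=O`. I read the two sides against each other. On the left H9 is bonded to C9. On the right the former H9 is bonded to C1. So C1-H9 forms and C9-H9 breaks. C5 is bonded to C1 on the left and is separated from it on the right, so C5-C1 breaks. C5-C9 rises to a double bond, and those two carbons leave as ethene. The two nitrogens and the carbon that bears them are drawn the same on both sides. The carbon-oxygen double bond at C1 stays too. That settles what changes.

Now the energies. I work with one set of structures: the saddle point and the minima on both sides were optimised at B3LYP-D3(BJ)/def2-SVP in gas phase. Every other level is a single point on those structures. What is open? How high is the barrier at each level? How far apart do the numbers lie?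

Unless something else is named, an energy here is an electronic energy at B3LYP-D3(BJ)/def2-SVP in the gas phase, and a barrier is counted from the minimum at the reactant end of the path. The calculation finds a barrier in electronic energy above the minimum at the reactant end of the path at B3LYP-D3(BJ)/def2-SVP in the gas phase that comes to 82.8 kcal/mol. The next single point yields a barrier in electronic energy above the minimum at the reactant end of the path at M06-2X/def2-TZVP//B3LYP-D3(BJ)/def2-SVP in the gas phase that comes to 82.3 kcal/mol. The remaining one returns a barrier in electronic energy above the minimum at the reactant end of the path at ωB97M-V/def2-TZVP//B3LYP-D3(BJ)/def2-SVP in the gas phase that comes to 83.5 kcal/mol.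

Now the product end of the path. What separates the two minima, with ethene and the aldehyde on the one side and the single reactant on the other? Computed, the step comes with a 30.7 kcal/mol reaction energy in electronic energy between the minima at the two ends of the path at B3LYP-D3(BJ)/def2-SVP in the gas phase. The next single point yields a 29.9 kcal/mol reaction energy in electronic energy between the minima at the two ends of the path at M06-2X/def2-TZVP//B3LYP-D3(BJ)/def2-SVP in the gas phase. The remaining one returns a 30.2 kcal/mol reaction energy in electronic energy between the minima at the two ends of the path at ωB97M-V/def2-TZVP//B3LYP-D3(BJ)/def2-SVP in the gas phase.

I turn back to the barrier and take the shifts one at a time, in the same order as before. In electronic energy in the gas phase, the change from B3LYP-D3(BJ)/def2-SVP to M06-2X/def2-TZVP//B3LYP-D3(BJ)/def2-SVP moves the barrier, counted from the minimum at the reactant end of the path, by 0.5 kcal/mol, which counts as about the same. One shift remains. In electronic energy in the gas phase, the change from B3LYP-D3(BJ)/def2-SVP to ωB97M-V/def2-TZVP//B3LYP-D3(BJ)/def2-SVP moves the barrier, counted from the minimum at the reactant end of the path, by 0.7 kcal/mol, which counts as about the same.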